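`Fc1cccc([C:7]#[N+:1][O-:8])c1.C[C:5]#[C:2]CO`

C7-C2 and O8-C5 are the two bonds I have to make in `Fc1cccc([C:7]#[N+:1][O-:8])c1.C[C:5]#[C:2]CO>>C[c:5]1[o:8][n:1][c:7](-c2cccc(F)c2)[c:2]1CO`. No bond is drawn as breaking outright. C7-N1 is a triple bond in `[O-:8][N+:1]#[C:7]c1cccc(F)c1`. C2-C5 is a triple bond in `C[C:5]#[C:2]CO`. Both stand in the ring of `C[c:5]1[o:8][n:1][c:7](-c2cccc(F)c2)[c:2]1CO`, and N1-O8 stands there too. That ring has five atoms: O8, N1, C7, C2 and C5. Now I read off the substituents. C7 carries the fluorinated aryl ring, C2 the hydroxymethyl group, C5 the methyl group.

As drawn, from left to right, this step is a 1,3-dipolar cycloaddition of a nitrile oxide to an alkyne.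

Next I fix the geometry. The saddle point and the minima on both sides were optimised at B3LYP-D3(BJ)/def2-SVP. At the saddle point the reacting atoms form a ring of five atoms. Every other level I use is a single point on those geometries. Now I put my questions. How high is the barrier at the geometry's own level? What does each other level give for this saddle point? How far does each of those numbers stand from the baseline?

I begin with the baseline. The level is B3LYP-D3(BJ)/def2-SVP in the gas phase and the energies are given in electronic energy, unless something else is named; a barrier is counted from the separated molecules. The calculation finds a barrier of 11.3 kcal/mol above the separated molecules, in electronic energy at B3LYP-D3(BJ)/def2-SVP in the gas phase. Now I swap the level and keep the structures. The first alternative gives a barrier of 11.7 kcal/mol above the separated molecules, in electronic energy at PBE0-D3(BJ)/def2-SVP//B3LYP-D3(BJ)/def2-SVP in the gas phase. Then comes a barrier of 14.6 kcal/mol above the separated molecules, in electronic energy at M06-2X/6-31G(d)//B3LYP-D3(BJ)/def2-SVP in the gas phase. The remaining single point yields a barrier of 16.2 kcal/mol above the separated molecules, in electronic energy at M06-2X/6-311+G(d,p)//B3LYP-D3(BJ)/def2-SVP in the gas phase.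

What about the two ends of the step? I want the reaction energy at the same four levels, in the same order. The geometry's own level gives a -83.3 kcal/mol reaction energy between the separate, relaxed molecules of the two sides, in electronic energy at B3LYP-D3(BJ)/def2-SVP in the gas phase. Next I note a -90.6 kcal/mol reaction energy between the separate, relaxed molecules of the two sides, in electronic energy at PBE0-D3(BJ)/def2-SVP//B3LYP-D3(BJ)/def2-SVP in the gas phase. For the third level I get a -90.0 kcal/mol reaction energy between the separate, relaxed molecules of the two sides, in electronic energy at M06-2X/6-31G(d)//B3LYP-D3(BJ)/def2-SVP in the gas phase. The fourth closes the set with a -83.0 kcal/mol reaction energy between the separate, relaxed molecules of the two sides, in electronic energy at M06-2X/6-311+G(d,p)//B3LYP-D3(BJ)/def2-SVP in the gas phase.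

Now I return to the barrier and take the distance of each level from the baseline. I commit to one shift at a time, in the same order as before. In electronic energy in the gas phase, the change from B3LYP-D3(BJ)/def2-SVP to PBE0-D3(BJ)/def2-SVP//B3LYP-D3(BJ)/def2-SVP moves the barrier, counted from the separated molecules, by 0.4 kcal/mol, which counts as about the same. I move to the next single point. In electronic energy in the gas phase, the change from B3LYP-D3(BJ)/def2-SVP to M06-2X/6-31G(d)//B3LYP-D3(BJ)/def2-SVP raises the barrier, counted from the separated molecules, by 3.3 kcal/mol. One shift remains. In electronic energy in the gas phase, the change from B3LYP-D3(BJ)/def2-SVP to M06-2X/6-311+G(d,p)//B3LYP-D3(BJ)/def2-SVP raises the barrier, counted from the separated molecules, by 4.9 kcal/mol.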